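Question: what does "the barrier" mean for the addition of `CC(C)[N:6]=[N+:8]=[N-:2]` to `C/[CH:3]=[CH:5]/C=O`, and which numbers can stand for it?

Start from the drawn structures. In the azide, N6 carries the isopropyl group, N8 sits in the middle, and N2 is the free end. In the enal, C3 carries a methyl group and C5 carries the aldehyde group. In the product `CC(C)[N:6]1[N:8]=[N:2][C@@H:3](C)[C@@H:5]1C=O` two new bonds appear: N6-C5 forms and N2-C3 forms. The ring of the drawn product has five members, and C5-C3 and N6-N8 each drop to a single bond.

The forecaster reasoned that two pi bonds are exchanged for two sigma bonds and that the step should therefore release much energy. It expected the enal's lost conjugation to give back a part of that gain. The forecaster thought that the aldehyde group brings down the alkene's empty orbital and that donation from the azide's filled orbital would be the main interaction. It expected the isopropyl group and the methyl group each to add something to the cost of the approach. The forecaster concluded that the climb should be real without being prohibitive.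

Now an energy is needed, and with it a convention: what follows is electronic energy at ωB97M-V/def2-TZVP on geometries from B3LYP-D3(BJ)/def2-SVP in the gas phase wherever nothing else is named, with each barrier counted from the separated molecules. For the saddle point, whose reacting atoms form a ring of five atoms and whose aldehyde carbonyl group is s-trans to the reacting C5-C3 double bond, the calculation finds a barrier of 19.2 kcal/mol in electronic energy above the separated molecules at ωB97M-V/def2-TZVP//B3LYP-D3(BJ)/def2-SVP in the gas phase. The blind forecast of 22.5 kcal/mol for the barrier in electronic energy above the separated molecules at ωB97M-V/def2-TZVP//B3LYP-D3(BJ)/def2-SVP in the gas phase came out 3.3 kcal/mol too high. The product side comes out with a -27.4 kcal/mol reaction energy in electronic energy between the separate, relaxed molecules of the two sides at ωB97M-V/def2-TZVP//B3LYP-D3(BJ)/def2-SVP in the gas phase. On this second quantity, the blind forecast of -31.0 kcal/mol for the reaction energy in electronic energy between the separate, relaxed molecules of the two sides at ωB97M-V/def2-TZVP//B3LYP-D3(BJ)/def2-SVP in the gas phase came out 3.6 kcal/mol too low.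

The starting point of the count comes next. The two partners can form a complex, and from there the same saddle point has a barrier of 23.7 kcal/mol in electronic energy above the complex of the two partners at ωB97M-V/def2-TZVP//B3LYP-D3(BJ)/def2-SVP in the gas phase. At the level of the geometries, counted from the complex of the two partners the barrier in electronic energy at B3LYP-D3(BJ)/def2-SVP in the gas phase is 7.2 kcal/mol higher than counted from the separated molecules. The depth of the complex is no sharp number here: in a double-zeta basis close partners borrow each other's basis functions, and that lowers both the complex and the transition state by a few kcal/mol against the separated molecules.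

Then the level of theory, with the geometries kept as they are: on the geometries optimised at B3LYP-D3(BJ)/def2-SVP, the saddle point's and those of the minima on both sides, the barrier in electronic energy above the separated molecules in the gas phase comes to 12.8 kcal/mol at B3LYP-D3(BJ)/def2-SVP, 17.6 kcal/mol at B3LYP-D3(BJ)/def2-TZVP, 21.3 kcal/mol at M06-2X/def2-TZVP, 16.5 kcal/mol at ωB97X-D/def2-SVP and 19.2 kcal/mol at ωB97M-V/def2-TZVP. Each can be set against the geometry's own level. With the other basis set alone, in electronic energy in the gas phase, the change from B3LYP-D3(BJ)/def2-SVP to B3LYP-D3(BJ)/def2-TZVP//B3LYP-D3(BJ)/def2-SVP raises the barrier, counted from the separated molecules, by 4.8 kcal/mol. For a second functional, in electronic energy in the gas phase, the change from B3LYP-D3(BJ)/def2-SVP to M06-2X/def2-TZVP//B3LYP-D3(BJ)/def2-SVP raises the barrier, counted from the separated molecules, by 8.5 kcal/mol. Finally, in electronic energy in the gas phase, the change from B3LYP-D3(BJ)/def2-SVP to ωB97X-D/def2-SVP//B3LYP-D3(BJ)/def2-SVP raises the barrier, counted from the separated molecules, by 3.7 kcal/mol.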